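`CCC[N:8](C)C.C[CH:2](C)[Br:7]`

N8-C2 and C2-Br7 are the bonds at stake in `CCC[N:8](C)C.C[CH:2](C)[Br:7]>>CCC[N+:8](C)(C)[CH:2](C)C.[Br-:7]`. N8-C2 forms and C2-Br7 breaks, in the same step. The nitrogen of `CCCN(C)C` starts with three carbons and ends with four and a formal positive charge in `CCC[N+](C)(C)C(C)C`, while the bromine of `CC(C)Br` ends as the anion `[Br-]`. As drawn, from left to right, this step is a Menshutkin reaction (an amine with an alkyl halide).

A sceptic hears "the barrier" and asks what exactly is meant. Which kind of energy is it, from which starting point is it counted, at which level of theory, and how much does the surrounding medium change it? Each answer needs a stated convention, so that comes ahead of any figure. What follows is electronic energy at ωB97M-V/def2-TZVP on geometries from B3LYP-D3(BJ)/ma-def2-SVP (with p functions on hydrogen) in a conductor-like polarizable continuum model of acetonitrile wherever nothing else is named, with each barrier counted from the separated molecules; the geometries were optimised in that medium too. On that footing the saddle point of this step carries a barrier of 13.2 kcal/mol in electronic energy above the separated molecules at ωB97M-V/def2-TZVP//B3LYP-D3(BJ)/ma-def2-SVP (with p functions on hydrogen) in a conductor-like polarizable continuum model of acetonitrile.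

What else can serve as a starting point? On their way to the saddle point the two partners form a complex, a minimum at the reactant end of the path. The same saddle point then carries a barrier of 15.3 kcal/mol in electronic energy above the complex of the two partners at ωB97M-V/def2-TZVP//B3LYP-D3(BJ)/ma-def2-SVP (with p functions on hydrogen) in a conductor-like polarizable continuum model of acetonitrile. How wide is the gap between the two zeros at the level that produced the geometries? Counted from the complex of the two partners the barrier in electronic energy at B3LYP-D3(BJ)/ma-def2-SVP (with p functions on hydrogen) in a conductor-like polarizable continuum model of acetonitrile is 3.0 kcal/mol higher than counted from the separated molecules. The depth of the complex is no sharp number here: in a double-zeta basis close partners borrow each other's basis functions, and that lowers both the complex and the transition state by a few kcal/mol against the separated molecules.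

Now the level of theory: what happens to the barrier when the method changes and the structures stay put? Keeping the structures of the saddle point and of the minima on both sides as B3LYP-D3(BJ)/ma-def2-SVP (with p functions on hydrogen) gave them, the barrier in electronic energy above the separated molecules in a conductor-like polarizable continuum model of acetonitrile is 6.4 kcal/mol at B3LYP-D3(BJ)/ma-def2-SVP (with p functions on hydrogen), 13.1 kcal/mol at M06-2X/def2-TZVP, 12.2 kcal/mol at PBE0-D3(BJ)/def2-TZVP, 12.3 kcal/mol at ωB97X-D/def2-TZVP and 13.2 kcal/mol at ωB97M-V/def2-TZVP.

The medium remains. How much of the barrier depends on the continuum around the two molecules? Going from the gas phase to a conductor-like polarizable continuum model of dichloromethane at B3LYP-D3(BJ)/ma-def2-SVP (with p functions on hydrogen), both on the geometries optimised in a conductor-like polarizable continuum model of acetonitrile, in electronic energy, lowers the barrier, counted from the separated molecules, by 7.7 kcal/mol. In the second case, going from the gas phase to a conductor-like polarizable continuum model of acetonitrile at B3LYP-D3(BJ)/ma-def2-SVP (with p functions on hydrogen), both on the geometries optimised in a conductor-like polarizable continuum model of acetonitrile, in electronic energy, lowers the barrier, counted from the separated molecules, by 8.8 kcal/mol. In the third, going from the gas phase to a conductor-like polarizable continuum model of water at B3LYP-D3(BJ)/ma-def2-SVP (with p functions on hydrogen), both on the geometries optimised in a conductor-like polarizable continuum model of acetonitrile, in electronic energy, lowers the barrier, counted from the separated molecules, by 9.0 kcal/mol.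

One question is left: where does the path end, once N8-C2 stands and C2-Br7 is gone? The path has a -26.4 kcal/mol reaction energy in electronic energy between the minima at the two ends of the path at B3LYP-D3(BJ)/ma-def2-SVP (with p functions on hydrogen) in a conductor-like polarizable continuum model of acetonitrile. The step ends with a -25.8 kcal/mol reaction energy in electronic energy between the minima at the two ends of the path at ωB97M-V/def2-TZVP//B3LYP-D3(BJ)/ma-def2-SVP (with p functions on hydrogen) in a conductor-like polarizable continuum model of acetonitrile.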